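What the forecaster could see was the drawn reaction, `C[C:9](C1CC1)=[CH2:2].C[C:3](=[O:1])[O:7][OH:8]>>C[C@@:9]1(C2CC2)[CH2:2][O:8]1.C[C:3]([OH:1])=[O:7]`, together with the list of bonds that change, the level and the medium. What it could not see was any number from the calculation: no energy, no length, no bond order. The structures themselves say a good deal. Partner A is `[CH2:2]=[C:9](C)C1CC1`, which bears C2 and C9, and partner B is `C[C:3](=[O:1])[O:7][OH:8]`, which bears O1, C3, H8, O7 and O8. In partner A the alkene carbon C9 carries a methyl group and a cyclopropyl ring of three carbons, while C2 is an unsubstituted methylene end. In partner B the outer oxygen O8 bears H8 and is joined through O7 to the carbonyl carbon C3. For the oxirane and the acid to appear, C2-O8 and C9-O8 form, O8-O7 breaks, O8-H8 breaks and H8-O1 forms.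

From this the forecaster reasoned that the double bond attacks the outer oxygen as a nucleophile. It reasoned that donation from the methyl group and the cyclopropyl ring into the double bond should bring the barrier down. The forecaster thought that positive charge arising in the alkene would be stabilised at the substituted carbon, so that the contact to the unsubstituted carbon should be the closer of the two. The proton was expected to trail the oxygen transfer and to remain close to its normal distance from the outer oxygen at the saddle point. The forecaster concluded that a saddle point with long carbon-oxygen contacts and an unmoved proton should lie toward the reactant side of the path.

The geometry of the optimised saddle point comes before any energy. On the methylene side it has a C2-O8 distance of 2.01 Å at the transition state, against a C2-O8 distance of 1.43 Å at the product end of the path. The blind forecast of 2.02 Å for C2-O8 at the transition state was 0.01 Å too long, which counts as a hit. The other carbon can be set beside it: C2-O8 at the transition state, 2.01 Å, is shorter than C9-O8, 2.23 Å. The peroxide link shows an O8-O7 distance of 1.43 Å at the reactant end of the path and an O8-O7 distance of 1.84 Å at the transition state. For the proton, the calculation finds an O8-H8 distance of 0.99 Å at the reactant end of the path and an O8-H8 distance of 1.01 Å at the transition state. On this length, the forecast of 1.02 Å for O8-H8 was 0.01 Å too long, which counts as a hit. The receiving oxygen is still at a distance, as O8-H8 at the transition state, 1.01 Å, is shorter than H8-O1, 1.63 Å.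

How far each bond has come is a matter of bond orders, and here by bond order is meant the Wiberg bond order in the IAO basis, by charge the IAO charge, at B3LYP-D3(BJ)/def2-SVP. In these terms O8-O7 stands at 47% of its change in bond order at the transition state, and C2-O8 stands at 37% of its change in bond order. For the second carbon C9-O8 stands at 23% of its change in bond order. The two bonds to the proton stand apart from these: H8-O1 stands at 15% of its change in bond order, and O8-H8 stands at 9% of its change in bond order. Over the whole set, the several forming and breaking bonds have made 26% of their change in bond order on average. Regarding the place of the saddle point on the path, the blind forecast that the transition state would be early holds: this is an early transition state.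

The movement of charge between the two molecules can be stated as well: partner A has given up 0.35 e of charge at the transition state.

The energies remain, and a convention is needed for them: energies are given in electronic energy at ωB97M-V/def2-TZVP//B3LYP-D3(BJ)/def2-SVP in the gas phase, unless something else is named, and a barrier is counted from the separated molecules. The geometry level allows the climb to be taken apart, and the 1.5 kcal/mol of electronic energy to distort partner A, the 26.8 kcal/mol of electronic energy to distort partner B and the electronic interaction energy of -19.4 kcal/mol between them add up to the barrier of 8.9 kcal/mol in electronic energy above the separated molecules at B3LYP-D3(BJ)/def2-SVP in the gas phase. The reaction as a whole shows a reaction energy of -52.1 kcal/mol in electronic energy between the separate, relaxed molecules of the two sides at ωB97M-V/def2-TZVP//B3LYP-D3(BJ)/def2-SVP in the gas phase. For the climb itself the computed result is a barrier in electronic energy above the separated molecules at ωB97M-V/def2-TZVP//B3LYP-D3(BJ)/def2-SVP in the gas phase that comes to 20.9 kcal/mol. The blind forecast of 13.0 kcal/mol for the barrier in electronic energy above the separated molecules at ωB97M-V/def2-TZVP//B3LYP-D3(BJ)/def2-SVP in the gas phase was 7.9 kcal/mol too low.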